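Look at the two structures with me, as a forecaster did who had nothing else to go on. The forecaster thought at once of a backside displacement in which an anionic oxygen opens a three-membered ring. Before we follow that thought, let us fix the names: partner A is `C[O-:2]`, which bears O2, and partner B is `FC(F)(F)[C@H]1[CH2:5][O:9]1`, which bears C5 and O9. As drawn, the ring of partner B holds one oxygen and two carbons. One ring carbon bears the trifluoromethyl group, the other is a methylene carbon, and that one is C5. Two bonds are at stake. O2-C5 forms, and C5-O9 breaks, so the ring oxygen ends as an alkoxide next to the carbon with the trifluoromethyl group.

How did the reasoning go on from there? The forecaster reasoned that the trifluoromethyl group would pull electron density out of the ring and would make O9 a better leaving group. It reasoned that opening the ring while a new carbon-oxygen bond is made should release much energy. A step of that sort was expected to have a nucleophile still some way from its carbon at the saddle point, with the ring bond stretched only in part. On the barrier, the forecaster argued that the trifluoromethyl group should bring it down, but that a well-solvated, localised methoxide should leave the starting complex rather stable. And the look of the transition state? The forecaster judged that it would be central.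

Now to the optimised structures, and to geometry before energy. Where does the incoming oxygen stand at the saddle point? The calculation places O2-C5 at 2.19 Å at the transition state. On this distance, the forecast of 2.05 Å for O2-C5 was 0.14 Å too short, which counts as a hit. For scale, the finished bond has O2-C5 at 1.42 Å at the product end of the path.

What of the ring bond? It starts with C5-O9 at 1.44 Å at the reactant end of the path, and the saddle point shows C5-O9 at 1.71 Å at the transition state. The forecast of 1.90 Å for C5-O9 was 0.19 Å too long.

Lengths are one way of asking how much has happened, and bond orders and charges are another. A word on what these mean here: charges are IAO charges and bond orders are Wiberg bond orders in the IAO basis, at B3LYP-D3(BJ)/ma-def2-SVP (with p functions on hydrogen). The computed saddle point has an O2-C5 bond order of 0.24 at the transition state and a C5-O9 bond order of 0.63. Put as progress, the two forming and breaking bonds have made 30% of their change in bond order on average. How much charge has crossed between the partners by then? In the calculation, partner A has given up 0.20 e of charge at the transition state. You can see it on the two oxygens. O2 goes from a charge of -1.01 e on O2 at the reactant end of the path to a charge of -0.85 e on O2 at the transition state. O9 goes from a charge of -0.44 e on O9 at the reactant end of the path to a charge of -0.63 e on O9 at the transition state. That brings us to the place of the saddle point on the path: the blind forecast that the transition state would be central does not hold: the saddle point is early.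

Only the energies are left, and you need to know how they are counted: what follows is electronic energy at ωB97M-V/def2-TZVP on geometries from B3LYP-D3(BJ)/ma-def2-SVP (with p functions on hydrogen) in a conductor-like polarizable continuum model of methanol wherever nothing else is named, with each barrier counted from the complex of the two partners; the geometries were optimised in that medium too. Across the whole step, from one minimum to the other, the computed result is a reaction energy of -38.4 kcal/mol in electronic energy between the minima at the two ends of the path at ωB97M-V/def2-TZVP//B3LYP-D3(BJ)/ma-def2-SVP (with p functions on hydrogen) in a conductor-like polarizable continuum model of methanol. And how high is the climb out of the complex? The saddle point stands as a 7.6 kcal/mol barrier in electronic energy above the complex of the two partners at ωB97M-V/def2-TZVP//B3LYP-D3(BJ)/ma-def2-SVP (with p functions on hydrogen) in a conductor-like polarizable continuum model of methanol. As for the height, the blind forecast of 15.0 kcal/mol for the barrier in electronic energy above the complex of the two partners at ωB97M-V/def2-TZVP//B3LYP-D3(BJ)/ma-def2-SVP (with p functions on hydrogen) in a conductor-like polarizable continuum model of methanol was 7.4 kcal/mol too high.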